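Picture yourself in the forecaster's seat. What could it see? The reactant `[CH3:8]CC[C@@H](C)[C:3]#[N:2]`, the product `[H]/N=C1\CCC[C@H]1C`, and the list of bonds that change. What could it not see? Any length, any bond order, any energy from the calculation.

Read the structures with me. The reactant is an open chain with a cyano group at one end and a methyl end, C8, at the other. The product holds a five-membered ring with an imine outside it. To get there, C8-C3 forms, N2-H8 forms and C8-H8 breaks. The carbon next to C3 bears a methyl group, and it keeps that group in the product.

Now the reasoning from the structures alone. The forecaster pictured a comfortable cyclic array for the transfer, and it expected the bonds to change evenly. The forecaster argued that the bond from C8 to its hydrogen should be hard to break, since nothing next to it would help. It reasoned that the cyano group would be a reluctant partner, because giving up one part of a triple bond should be costly. The nitrogen was thought to have little appetite for a hydrogen of this kind. To the forecaster the methyl group on the chain was a spectator. From all this it expected a very high barrier. What about the place of the saddle point? The forecaster judged that the trade of bonds should come out close to neutral, so it expected a central transition state. With that it pictured the moving hydrogen as roughly shared between carbon and nitrogen, and it guessed the two lengths on that footing.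

Turn to the calculation, and begin with the geometry. At the saddle point the reacting atoms C8, C3, N2 and H8 form a ring of four atoms. Where is the hydrogen? On the nitrogen side, the optimised structure has an N2-H8 distance of 1.35 Å at the transition state, against an N2-H8 distance of 1.03 Å at the product end of the path. The blind forecast of 1.32 Å for N2-H8 at the transition state came out 0.03 Å too short, which counts as a hit. On the carbon side you start from a C8-H8 distance of 1.10 Å at the reactant end of the path and arrive at a C8-H8 distance of 1.61 Å at the transition state. For this bond, the forecast of 1.40 Å for C8-H8 came out 0.21 Å too short. The ring-closing contact stands at a C8-C3 distance of 2.09 Å.

How does the structure move across the top? It has a single imaginary frequency of 2131i cm-1. Within that mode, C8-H8 makes up 59% of the stretching of the three forming and breaking bonds in the imaginary mode, and N2-H8 makes up 41% of the stretching of the three forming and breaking bonds in the imaginary mode.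

How far have the bonds come? A word on the bookkeeping: the charges are IAO charges and the bond orders are of Wiberg's kind, in the IAO basis, at B3LYP-D3(BJ)/def2-SVP. By that count, C8-H8 stands at 83% of its change in bond order at the transition state, while C8-C3 stands at 36% of its change in bond order. For the bond to nitrogen, N2-H8 stands at 29% of its change in bond order. So the bonds change less evenly than the forecaster expected: C8-H8 is well ahead of the other two. You also want the overall figure: on average the three forming and breaking bonds stand at 49% of their change in bond order. As to where the saddle point lies, the blind forecast that the transition state would be central holds: this is a central transition state.

Look at the hydrogen in flight as well. The calculation finds H8 with a charge of 0.13 e at the reactant end of the path and H8 with a charge of 0.37 e at the transition state.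

That leaves the energies, and you need the convention for them: unless something else is named, an energy here is an electronic energy at ωB97M-V/def2-TZVP on geometries from B3LYP-D3(BJ)/def2-SVP in the gas phase, and a barrier is counted from the minimum at the reactant end of the path. Between the two ends, the computed path shows a reaction energy in electronic energy between the minima at the two ends of the path at ωB97M-V/def2-TZVP//B3LYP-D3(BJ)/def2-SVP in the gas phase that comes to -2.2 kcal/mol. And how high is the climb? The step has a barrier of 94.2 kcal/mol in electronic energy above the minimum at the reactant end of the path at ωB97M-V/def2-TZVP//B3LYP-D3(BJ)/def2-SVP in the gas phase. The blind forecast of 66.0 kcal/mol for the barrier in electronic energy above the minimum at the reactant end of the path at ωB97M-V/def2-TZVP//B3LYP-D3(BJ)/def2-SVP in the gas phase came out 28.2 kcal/mol too low.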